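The forecaster looked at `c1cc(ccc1)SC[C:7](C(=O)c1ccc2cc(ccc2c1)N(C)C)=[CH2:2].[N:4]([CH2:5])(C)C>>C[N:4]([CH2:5][CH2:2][C:7](CSc1ccccc1)C(=O)c1ccc2c(ccc(c2)N(C)C)c1)C` and reasoned that the lone pair on N4 should make the radical at C5 strongly nucleophilic. The step is an attack of a carbon radical at the methylene end of an alkene that bears a carbonyl group. As drawn, C2 is a bare methylene carbon doubly bonded to C7, and C7 carries the ketone carbonyl group and the side chain that holds sulfur. The new bond C2-C5 forms at that methylene carbon, C2-C7 falls to a single bond, and the product bears its unpaired electron on C7.

The forecaster expected the ketone to polarise the alkene and to put a large acceptor coefficient on C2. A good polar match should result, with C2 open to attack as a bare methylene. The forecaster reasoned that the step should be clearly exothermic because a carbon-carbon single bond would replace a pi bond. The forecaster expected the radical on C7 to be stabilised by the adjacent carbonyl group. Some effects were thought to temper the rate slightly. The forecaster reasoned that the dimethylamino group on the naphthalene would make the ketone a weaker acceptor. The substituent on C7 was thought to twist the enone somewhat out of conjugation with the carbonyl group. The forecaster reasoned that dispersion would bind the partners in the gas phase and that this binding would be partly lost at the transition state. The forecaster judged that this loss would raise the barrier. The forecaster judged that the barrier should reflect the polar match and these tempering effects together. The forecaster concluded that an exothermic addition with this polar match should have an early transition state with C2-C5 long.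

Both geometries and energies rest on a neural network potential named OrbMol v2. Gas-phase electronic energy is meant, measured from the two partners' complex. The addition has a barrier of 4.5 kcal/mol. The blind guess of 6.5 kcal/mol for the barrier ended up 2.0 kcal/mol too high. The step comes with a reaction energy of -22.2 kcal/mol between the path's two minima. The start is one located arrangement of the partners, in one conformer, which need not be the lowest.

Now the geometry. The alkene unit shows C2-C7 measuring 1.33 Å in the path's first minimum, a C2-C7 distance of 1.35 Å in the transition structure and a C2-C7 distance of 1.49 Å at the path's product end. The amine side of the radical has N4-C5 at 1.37 Å in the path's first minimum, an N4-C5 distance of 1.36 Å in the transition structure and an N4-C5 distance of 1.45 Å at the product end of the path. The new bond appears in the product with a C2-C5 separation of 1.55 Å at the end of the path. The saddle point has C2-C5 of length 2.54 Å at the saddle. The guess of 2.33 Å for C2-C5 ended up 0.21 Å too short. The potential was built to copy ωB97M-V with def2-TZVPD.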